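What could the forecaster see? Only the drawn structures, the list of bonds that change, and the question asked. The reactant is `CC(=O)C(O)OC(C)O` and the product is `CC(C)(O)C(O)OC=O`. No energy, no distance and no geometry of the saddle point were in view.

What do the structures themselves say? With labels the step is `C[C:3](C(O)O[CH:2]([OH:1])[CH3:9])=[O:7]>>C[C:3](C(O)O[CH:2]=[O:1])([OH:7])[CH3:9]`. The methyl carbon C9 is bonded to C2 in the reactant and to C3 in the product, so C2-C9 breaks and C9-C3 forms. The hydrogen H1 is bonded to O1 in the reactant and to O7 in the product, so O1-H1 breaks and O7-H1 forms. C3-O7 drops to a single bond, and C2-O1 rises to a double bond. The reacting atoms C2, O1, H1, O7, C3 and C9 form a ring of six atoms at the transition state.

How high did the forecaster put the barrier? The forecaster reasoned that the difficulty should lie in the migrating methyl group. It reasoned that carbon is a poor bridging atom, one that could not carry two partial bonds well. The backbone, it thought, would have to distort to bring C2 and C3 close enough to each other. A very high barrier was therefore expected, above what a comparable hydride transfer would need.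

What lengths did it picture? The forecaster pictured C9 roughly in the middle between C2 and C3, and it expected a stretched partial bond for C9-C3. The proton, it thought, would be in transfer from O1 to O7 but not completely handed over, and the O1-H1 distance was guessed to suit that.

What kind of transition state did it expect? The forecaster reasoned that the reaction energy should be favourable but not strongly so. It reasoned that this and the symmetric bridging of the methyl group should make the transition state central.

What does the saddle point look like in the calculation? The geometry shows 2.07 Å for C2-C9 and 1.31 Å for O1-H1 and 2.18 Å for C9-C3 and 1.11 Å for O7-H1 at the transition state. For what comes next, the charges are IAO charges and the bond orders are of Wiberg's kind, in the IAO basis, at B3LYP-D3(BJ)/def2-SVP on the data set's geometries. The two carbon-carbon contacts of the methyl group carry a bond order of 0.47 for C2-C9 at the transition state and a bond order of 0.39 for C9-C3. On the two bonds to H1: at the transition state, O1-H1 and O7-H1 are about equally far along. On the new bond to hydrogen and the new bond to carbon: O7-H1 is further along than C9-C3 at the transition state. Over all four: on average the four forming and breaking bonds stand at 55% of their change in bond order at the transition state.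

How are the energies counted? Throughout, barriers are counted from the reactant as the data set optimised it on its own; unless something else is named they are given in electronic energy, in the gas phase, at B3LYP-D3/TZVP. The saddle point and the energies, at B3LYP-D3/TZVP, come from the RGD1 data set, which assigned the saddle point to this reaction with a trained classifier and reports no path followed from it at a DFT level; ours, on the data set's geometries, are the bond orders and charges, at B3LYP-D3(BJ)/def2-SVP. The data set lists this step in the opposite direction: the side told here as the reactant is the one that it lists as the product, and the barrier told here is counted from the data set's own energies of the saddle point and of that side.

How high is the climb, then? The calculation gives a barrier in electronic energy at B3LYP-D3/TZVP in the gas phase (above the reactant as the data set optimised it on its own) that comes to 67.0 kcal/mol. Between the two sides it gives a -8.3 kcal/mol reaction energy in electronic energy at B3LYP-D3/TZVP in the gas phase (between the molecules of the two sides, each as the data set optimised it on its own). For the back reaction it gives a 75.3 kcal/mol reverse barrier in electronic energy at B3LYP-D3/TZVP in the gas phase (above the product as the data set optimised it on its own).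

What became of each item? On the barrier: the blind forecast of 60.0 kcal/mol for the barrier in electronic energy at B3LYP-D3/TZVP in the gas phase (above the reactant as the data set optimised it on its own) was 7.0 kcal/mol too low. On the bond from O1 to the proton: the blind forecast of 1.25 Å for O1-H1 at the transition state was 0.06 Å too short, which counts as a hit. On the new bond to the methyl carbon: the forecast of 2.10 Å for C9-C3 was 0.08 Å too short, which counts as a hit. On the position of the saddle point: the blind forecast that the transition state would be central holds: this is a central transition state.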